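Begin with the frontier orbitals of the two molecules in `C[Si](C)(C)OC[C:3]#[CH:7].C[BH:1]C>>C[Si](C)(C)OC[C:3](=[CH2:7])[B:1](C)C`, where partner A is `[CH:7]#[C:3]CO[Si](C)(C)C`, which bears C3 and C7, and partner B is `C[BH:1]C`, which bears B1 and H1. As drawn, from left to right, this step is a hydroboration of an alkyne by a free monomeric borane, boron and hydrogen adding to one side over four centres.

Which partner gives electrons to the other? Partner A brings the HOMO of partner A at -7.3 eV at B3LYP-D3(BJ)/def2-SVP and the LUMO of partner A at 0.5 eV at B3LYP-D3(BJ)/def2-SVP. Partner B brings the HOMO of partner B at -8.3 eV at B3LYP-D3(BJ)/def2-SVP and the LUMO of partner B at -0.7 eV at B3LYP-D3(BJ)/def2-SVP. Pairing filled with empty across the two molecules, the gap from the HOMO of partner A to the LUMO of partner B at B3LYP-D3(BJ)/def2-SVP, 6.6 eV, is smaller than the gap from the HOMO of partner B to the LUMO of partner A at B3LYP-D3(BJ)/def2-SVP, 8.9 eV.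

Does charge actually move that way once the partners meet? Charges are IAO charges and bond orders are Wiberg bond orders in the IAO basis, at B3LYP-D3(BJ)/def2-SVP. In the calculation, partner A has given up 0.24 e of charge at the transition state, and partner B has taken up 0.24 e of charge at the transition state.

What has to happen to the atoms? In the drawing, C3 is the inner alkyne carbon, carrying the methylene group that leads through oxygen to the trimethylsilyl group. C7 is the terminal alkyne carbon. B1 carries two methyl groups and H1. The C3-B1 bond forms, the C7-H1 bond forms and the B1-H1 bond breaks, while the C3-C7 bond drops to a double bond.

What does the saddle point look like? The optimised structure has lengths of 1.80 Å for C3-B1 and 1.88 Å for C7-H1 and 1.25 Å for B1-H1 at the transition state. For comparison, the path starts from B1-H1 at 1.21 Å at the reactant end of the path and finishes with C3-B1 at 1.57 Å at the product end of the path and C7-H1 at 1.09 Å.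

How far has each bond come there? C3-B1 stands at 47% of its change in bond order at the transition state, C7-H1 stands at 12% of its change in bond order, and B1-H1 stands at 19% of its change in bond order. Along the path C7-H1 lags behind C3-B1. On average the three forming and breaking bonds stand at 26% of their change in bond order at the transition state, and the saddle point is early. The path has a single stage.

How high is the climb? The level is ωB97X-D/def2-TZVP//B3LYP-D3(BJ)/def2-SVP in the gas phase, the energies are given in electronic energy and a barrier is counted from the complex of the two partners, unless something else is named. The calculation arrives at a barrier that comes to 6.0 kcal/mol in electronic energy above the complex of the two partners at ωB97X-D/def2-TZVP//B3LYP-D3(BJ)/def2-SVP in the gas phase.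

What does bending each partner into shape cost? The electronic distortion energy of partner B at B3LYP-D3(BJ)/def2-SVP in the gas phase, 18.4 kcal/mol, is larger than that of partner A, 5.4 kcal/mol. Between the two bent partners stands an electronic interaction energy of -24.7 kcal/mol between the two distorted partners at the transition state at B3LYP-D3(BJ)/def2-SVP in the gas phase.

Where does the step end? It closes with a reaction energy that comes to -47.6 kcal/mol in electronic energy between the minima at the two ends of the path at ωB97X-D/def2-TZVP//B3LYP-D3(BJ)/def2-SVP in the gas phase.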